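`COC[C:8]1=[CH:1][C@H:3](c2ccccc2)[S:9](=O)(=O)[CH2:5]1`

Notes to self: read the drawing before anything else. The reactant is a five-membered ring. S9 sits in that ring, bonded to C3 and C5, and carries two oxo oxygens. C3 carries the phenyl group and one hydrogen. C5, on the other side of S9, is a bare methylene. C8 carries the methoxymethyl group and is double-bonded to C1, which bears one hydrogen and links C8 to C3.

The reaction as drawn: `COC[C:8]1=[CH:1][C@H:3](c2ccccc2)[S:9](=O)(=O)[CH2:5]1>>COC[C:8](/[CH:1]=[CH:3]\c1ccccc1)=[CH2:5].O=[S:9]=O`.

As drawn, from left to right, this step is a cheletropic loss of sulfur dioxide from a 3-sulfolene to a diene.

Comparing the two sides, C3-S9 breaks and C5-S9 breaks. C3-C1 rises to a double bond, C8-C5 rises to a double bond, and C1-C8 drops to a single bond. The four carbons C3, C1, C8 and C5 stay joined as a chain, with the phenyl group still on C3 and the methoxymethyl group still on C8.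

From these structures the forecaster reasoned that the two carbon-sulfur bonds would not be equivalent. Stretching C3-S9 should develop radical or cationic character at C3 that would spread into the phenyl ring. The forecaster concluded that C3-S9 would therefore change first, with C5-S9 lagging behind it. The path should still pass a single saddle, since a phenyl-stabilized fragment would not be separable as an intermediate. The forecaster expected one stage, with the second bond following smoothly once the first was nearly gone.

Losing sulfur dioxide was thought to cost electronic energy, so the transition state should lie late. Both carbon-sulfur distances should be substantially stretched there, and the diene geometry should be largely established. The forecaster reasoned that the phenyl group would lower the barrier relative to the parent sulfolene by stabilizing the developing radical character at C3.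

Time to walk the path from the reactant end. Unless something else is named, an energy here is an electronic energy at B3LYP-D3(BJ)/def2-SVP in the gas phase, and a barrier is counted from the minimum at the reactant end of the path. Bond orders are Wiberg bond orders in the IAO basis and charges are IAO charges.

The things to watch are the two bonds to sulfur, so look at them on the way up, where at 50% of the stretch of the path in which the bonds change the electronic energy at B3LYP-D3(BJ)/def2-SVP in the gas phase is 16.2 kcal/mol above the minimum at the reactant end of the path, with C3-S9 at 2.50 Å (bond order 0.25), C5-S9 at 2.19 Å (0.43).

Where along the stretch does the saddle sit? The transition state comes at 51% of the stretch of the path in which the bonds change. The blind forecast that the transition state would be late does not hold: judged by how far the bond changes have come, the transition state is central.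

How high is the saddle? The calculation finds a barrier of 16.3 kcal/mol in electronic energy above the minimum at the reactant end of the path at B3LYP-D3(BJ)/def2-SVP in the gas phase. Beside it stands a barrier of 32.8 kcal/mol in electronic energy above the minimum at the reactant end of the path at ωB97M-V/def2-TZVP//B3LYP-D3(BJ)/def2-SVP in the gas phase. On height, the blind forecast of 32.0 kcal/mol for the barrier in electronic energy above the minimum at the reactant end of the path at B3LYP-D3(BJ)/def2-SVP in the gas phase lies 15.7 kcal/mol over the calculated value.

What about the profile as a whole? The blind forecast that the path would run in one stage holds: the path runs in one stage.

Now the two bonds to sulfur, one at a time. C3-S9 reaches half of its change at 39% of the stretch of the path in which the bonds change, and C5-S9 reaches half of its change at 53% of that stretch. The sequence of these two changes comes next: the blind forecast that C3-S9 would change before C5-S9 along the path has the numbers leaning in its favor: they put C3-S9 ahead, though not by enough on every measure for a firm call.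

Now the far side of the saddle, with the same two bonds to watch. At 97% of the stretch of the path in which the bonds change the electronic energy at B3LYP-D3(BJ)/def2-SVP in the gas phase is 6.7 kcal/mol above the minimum at the reactant end of the path, with C3-S9 at 2.95 Å (bond order 0.03), C5-S9 at 2.75 Å (0.08).

The point at 97% of that stretch is not the path's end: its energy stands 4.4 kcal/mol above the minimum at the product end of the path. The step carries a reaction energy of 2.3 kcal/mol in electronic energy between the minima at the two ends of the path at B3LYP-D3(BJ)/def2-SVP in the gas phase. B3LYP-D3(BJ)/def2-SVP puts this step's reaction energy too low: on the same geometries ωB97M-V/def2-TZVP gives +15.1 kcal/mol.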